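`Cl[Si:9]Cl.CC(C)[SiH3:6]`

Two chlorine atoms sit on Si9 and nothing else, while Si6 carries an isopropyl group and three hydrogens, H6 among them: `Cl[Si:9]Cl.CC(C)[SiH3:6]>>CC(C)[SiH2:6][SiH:9](Cl)Cl`. Partner A is `Cl[Si:9]Cl`, which bears Si9, and partner B is `CC(C)[SiH3:6]`, which bears Si6 and H6. The step drawn here, read from left to right, is an insertion of a silylene into the Si-H bond of a hydrosilane.

Which bonds have to change? Si9-Si6 forms, Si9-H6 forms, and Si6-H6 breaks. Both new bonds end on Si9, and H6 moves over from Si6 to Si9.

In how many stages do these three bonds change? In the calculation, along the path the bonds change in one stage.

How long are the three bonds at the saddle point? The optimised structure has lengths of 2.39 Å for Si9-Si6 and 1.68 Å for Si9-H6 and 1.79 Å for Si6-H6 at the transition state. What stands at the two ends of the path for comparison? On the reactant side there is Si6-H6 at 1.51 Å at the reactant end of the path, and on the product side Si9-Si6 at 2.34 Å at the product end of the path and Si9-H6 at 1.49 Å.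

Which silicon holds H6 closer at the saddle point? Si6-H6 at the transition state, 1.79 Å, is longer than Si9-H6, 1.68 Å.

How far has each bond come? For the progress of each bond, by bond order is meant the Wiberg bond order in the IAO basis, by charge the IAO charge, at B3LYP-D3(BJ)/def2-SVP. Si9-Si6 stands at 68% of its change in bond order at the transition state. For the hydrogen, at the transition state, Si9-H6 and Si6-H6 are about equally far along. The three forming and breaking bonds have made 65% of their change in bond order on average at the transition state, and the transition state is late. The three bonds show a synchronicity of 0.98 at the transition state.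

Which pair of frontier orbitals lies closer in energy? Between the two partners, the gap from the HOMO of partner B to the LUMO of partner A at B3LYP-D3(BJ)/def2-SVP, 4.9 eV, is smaller than the gap from the HOMO of partner A to the LUMO of partner B at B3LYP-D3(BJ)/def2-SVP, 8.4 eV. What happens to the charge on Si9 along the way? It runs from 0.49 e on Si9 at the reactant end of the path to 0.43 e on Si9 at the transition state.

How high is the climb to this saddle point? What follows is electronic energy at B3LYP-D3(BJ)/def2-TZVP on geometries from B3LYP-D3(BJ)/def2-SVP in the gas phase, with each barrier counted from the separated molecules, wherever nothing else is named. The calculation gives a 13.9 kcal/mol barrier at B3LYP-D3(BJ)/def2-TZVP//B3LYP-D3(BJ)/def2-SVP in the gas phase, in electronic energy, above the separated molecules.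

Where does the step end? The computed balance of the two sides is a -33.9 kcal/mol reaction energy at B3LYP-D3(BJ)/def2-TZVP//B3LYP-D3(BJ)/def2-SVP in the gas phase, in electronic energy, between the separate, relaxed molecules of the two sides.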